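Student: How high is the climb when this furan closes a bond across its own ring, and where on the way does the top lie?

Start with what is drawn. The reactant `C[c:6]1[c:5](O)o[cH:2][cH:7]1` is a five-membered ring of four carbons and one oxygen. C5 and C2 are the two carbons next to the ring oxygen. C5 carries a hydroxy group, and its ring neighbour C6 carries a methyl group. C7 and C2 each carry a hydrogen. In the product `C[C:6]1=[CH:7][CH:2]2O[C:5]21O` the new bond C5-C2 forms. C5, C2 and the oxygen then make a three-membered ring, and C5, C6, C7 and C2 make a four-membered ring; the two rings share the new bond. Within the four-membered ring C5-C6 drops to a single bond, C6-C7 rises to a double bond, and C2-C7 drops to a single bond. The reacting atoms C2 and C5 at the transition state form a ring of three atoms with the bridging oxygen.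

What would one expect from these drawings alone? The forecaster reasoned that the reactant would give up the stabilization of its delocalized ring. It reasoned that two small fused rings with pyramidal bridgeheads would be costly to build. The forecaster thought the hydroxy group on C5 and the methyl group on C6 would offer only small relief, so it expected a barrier above the usual range for ring closures of this kind. The forecaster argued that the step should cost much energy overall, so the transition state should look like the bicyclic product and come late. The forecaster held that only one bond is made and that no resting place on the way should appear, so the path should run in one stage.

Now walk along the path. Two conventions are needed: unless something else is named, an energy here is an electronic energy at B3LYP-D3(BJ)/def2-SVP in the gas phase, and a barrier is counted from the minimum at the reactant end of the path; and by bond order is meant the Wiberg bond order in the IAO basis, by charge the IAO charge.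

Look at the distance between the two carbons beside the oxygen, on the reactant side of the summit: 24% into the stretch of the path in which the bonds change, the electronic energy at B3LYP-D3(BJ)/def2-SVP in the gas phase stands at 93.7 kcal/mol above the minimum at the reactant end of the path; C5-C2 is 1.96 Å long (bond order 0.37).

Where is the summit? In the calculation, the transition state lies at 32% of the stretch of the path in which the bonds change. On its position: the blind forecast that the transition state would be late does not hold: judged by how far the bond changes have come, the transition state is central.

The height of that summit is the next question. The calculation gives a barrier of 94.0 kcal/mol in electronic energy above the minimum at the reactant end of the path at B3LYP-D3(BJ)/def2-SVP in the gas phase. On the same geometries, the second method gives a barrier of 91.1 kcal/mol in electronic energy above the minimum at the reactant end of the path at ωB97M-V/def2-TZVP//B3LYP-D3(BJ)/def2-SVP in the gas phase. On the height: the blind forecast of 75.0 kcal/mol for the barrier in electronic energy above the minimum at the reactant end of the path at B3LYP-D3(BJ)/def2-SVP in the gas phase came out 19.0 kcal/mol too low.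

Beyond the summit, keep watching the same pair of carbons and the energy beside them: 72% into the stretch of the path in which the bonds change, the electronic energy at B3LYP-D3(BJ)/def2-SVP in the gas phase stands at 84.7 kcal/mol above the minimum at the reactant end of the path; C5-C2 is 1.66 Å long (bond order 0.78).

What remains is the manner in which the four bonds change. On the course of the path: the blind forecast that the path would run in one stage holds: along the path the bonds change in one stage.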